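`C/[N:4]=[N+:5](\C)[N-:9]C(=O)C(F)(F)F.c1csc([C:8]#[CH:2])c1>>C[N:4]1[N:5](C)[N:9](C(=O)C(F)(F)F)[C:8](c2cccs2)=[CH:2]1`

`COC(=O)[N-:9]/[N+:5](C)=[N:4]/C.c1csc([C:8]#[CH:2])c1>>COC(=O)[N:9]1[N:5](C)[N:4](C)[CH:2]=[C:8]1c1cccs1`

The pair shown is made of two reactions of a single class: from left to right as drawn, a 1,3-dipolar cycloaddition of an azimine to an alkyne each time.

The trifluoroacetyl member and the methoxycarbonyl member have the same alkyne on the left-hand side: a thiophene ring carries C8, and C8 is triply bonded to C2, the terminal carbon with its hydrogen. Beside the alkyne stands the azimine, a chain of three nitrogen atoms, N4, N5 and N9, with one methyl group on N4 and one on N5. As drawn, N4 and N5 share a double bond, N5 has a positive formal charge and N9 a negative one. The right-hand side of each reaction is a single molecule, a five-membered ring of N4, N5, N9, C8 and C2, with no formal charges. Two bonds are new in it: N4-C2 and N9-C8. No bond is gone entirely: N4-N5 drops to a single bond, and C2-C8, triple on the left-hand side, is a double bond on the right-hand side.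

The one group that is changed sits on N9, an atom of the new bond N9-C8. Its carbonyl carbon is directly bonded to N9 on both sides of each reaction. In the trifluoroacetyl member this carbon bears a trifluoromethyl group; in the methoxycarbonyl member it bears a methoxy group. These ends lie further off, two bonds from N9. On the right-hand side, the ring neighbours of N9 are N5 and C8.

The reaction energies compared are electronic ones, for the gas phase; right-hand side less left-hand side, taken between the separate, relaxed molecules of the two sides: that is either member's reaction energy; a difference of 1.0 kcal/mol or less is too close to call; above that, the lower reaction energy is the more negative or less positive one; the structures of reactants and products were optimised once, at B3LYP-D3(BJ)/def2-SVP, and both levels use them.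

The reaction energies at B3LYP/def2-SVP are -53.7 kcal/mol (the trifluoroacetyl member) and -55.0 kcal/mol (the methoxycarbonyl member): the methoxycarbonyl member is lower in reaction energy by 1.3 kcal/mol.

At B3LYP-D3(BJ)/def2-SVP, -63.4 kcal/mol is computed as the reaction energy of the trifluoroacetyl member, -63.7 kcal/mol as that of the methoxycarbonyl member, 0.3 kcal/mol from each other: no lower member is named.

The difference, the methoxycarbonyl member's reaction energy less the trifluoroacetyl member's, is itself a reaction energy: that of a formal exchange, the methoxycarbonyl member's reaction run forwards and the trifluoroacetyl member's run backwards.

The step from B3LYP/def2-SVP to B3LYP-D3(BJ)/def2-SVP changes the reaction energy of the trifluoroacetyl member by -9.7 kcal/mol and that of the methoxycarbonyl member by -8.7 kcal/mol; the difference between the two changes by 1.0 kcal/mol, from -1.3 kcal/mol to -0.3 kcal/mol.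

From 377 reactions of this class 570 pairs were formed and counted: the median shift of a reaction energy is 8.0 kcal/mol in size, the median change of a difference 0.4 kcal/mol; eight in ten differences change by 0.9 kcal/mol or less; a lower member can be named at B3LYP/def2-SVP in 460 pairs: at B3LYP-D3(BJ)/def2-SVP the same member is lower in 424, the other in none, and the call is too close in 36; this pair is part of that count.

If a further pair from the class is to be judged, the difference at B3LYP-D3(BJ)/def2-SVP can be put equal to the one at B3LYP/def2-SVP, a rule that is off by 0.9 kcal/mol or less eight times out of ten; the lower member stays the lower in 424 of 460 pairs that can be ranked; the 0.4 kcal/mol of a difference compares with 8.0 kcal/mol for a reaction energy on its own: at least double; agreement between the two settings is counted; the accuracy of either level is a separate matter.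

This pair's own difference changes by 1.0 kcal/mol between the two settings, outside the rule's 0.9 kcal/mol; the ranking that can be given at B3LYP/def2-SVP, with the methoxycarbonyl member lower, is too close to call at B3LYP-D3(BJ)/def2-SVP.

How often such an estimate holds was counted on some computed cases of the class; for further cases it may hold less often.

With the geometries unchanged, a better level, ωB97M-V/def2-TZVP, gives reaction energies of -60.4 kcal/mol for the trifluoroacetyl member and -62.3 kcal/mol for the methoxycarbonyl member. By those values the methoxycarbonyl member has the lower reaction energy.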